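Question: what does the step `CC(C)(C)C[C@@:3]1([Cl:6])[N:1]=[N:5]1>>CC(C)(C)C[C:3][Cl:6].[N:1]#[N:5]` do to the bonds at its reacting atoms, and how does this step stand in its class? C3 carries the chlorine atom Cl6 and a methylene group, and that methylene group is joined to a carbon bearing three methyl groups. As drawn, from left to right, this step is a loss of dinitrogen from a diazirine to a carbene. The reactant holds a three-membered ring of C3, N1 and N5, with a double bond between the two nitrogens; each nitrogen is bonded to C3 and to the other nitrogen and to nothing else. Two molecules stand on the product side. One is dinitrogen, made of N1 and N5 alone, and the other is the carbene, in which C3 has two neighbours, Cl6 and the methylene carbon. Two bonds break: C3-N1 and C3-N5. Between atoms that were apart, the product side has no new bond. N1-N5 rises to a triple bond. Reaction energies are differences between the separate, relaxed molecules of the two sides; electronic energies in the gas phase are used throughout; one set of geometries, optimised at B3LYP-D3(BJ)/def2-SVP, serves both levels. At B3LYP-D3(BJ)/def2-SVP this step's reaction energy is 13.7 kcal/mol; at ωB97M-V/def2-TZVP it is 6.7 kcal/mol: a shift of -7.0 kcal/mol. Over 107 counted steps of this class, the shift has its median at -6.2 kcal/mol; -6.8 kcal/mol to -5.3 kcal/mol holds eight of ten; this step, one of those counted, lies under that span. On a further step of the class, the reaction energy at ωB97M-V/def2-TZVP is estimated as the one at B3LYP-D3(BJ)/def2-SVP less 6.2 kcal/mol, usually to within 0.9 kcal/mol (how far the span above reaches from its median); the margin tells how well the one level can stand in for the other in this class, not how accurate either is. On this step: 13.7 kcal/mol less 6.2 kcal/mol gives 7.5 kcal/mol; the value computed at ωB97M-V/def2-TZVP is 6.7 kcal/mol; 0.8 kcal/mol apart, inside the margin; a step beyond the span's end nearer the median can still lie inside the margin, which is the span's longer side.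

How often such an estimate holds was counted on some computed cases of the class; for further cases it may hold less often.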